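`[cH:6]1[cH:5][cH:11][n:1][n:7][cH:8]1.C/[CH:4]=[CH:2]/C>>C[C@H:4]1[C@@H:11]2[CH:5]=[CH:6][C@@H:8]([N:7]=[N:1]2)[C@@H:2]1C`

`[cH:6]1[cH:5][cH:11][n:1][n:7][cH:8]1.COB(OC)/[CH:2]=[CH:4]/C>>COB(OC)[C@H:2]1[C@H:8]2[CH:6]=[CH:5][C@H:11]([N:1]=[N:7]2)[C@@H:4]1C`

Read from left to right, both reactions drawn here are of one class: each is a Diels-Alder reaction of an azine with an alkene or allene.

Both the methyl member and the dimethoxyboryl member start from pyridazine, the azine, a six-membered ring running C6, C5, C11, N1, N7, C8, with its two nitrogens adjacent. C11 and C8, each bonded to one of these nitrogens, are the ring atoms that take up the alkene. The alkene partner has its double bond between C4 and C2, with the two substituents drawn trans, and C4 bears a methyl group in both members. As drawn, no bond breaks. C11-C4 forms, and C8-C2 forms. C4-C2, C11-N1, N7-C8, C5-C11 and C6-C8 each drop to a single bond. N1-N7 and C6-C5 each rise to a double bond. The one group that changes stands on C2, an atom of the new bond to C8: a methyl group in the methyl member, and in the dimethoxyboryl member a dimethoxyboryl group, attached through boron, which carries two methoxy groups. Each product is a bicycle with C11 and C8 as bridgeheads, linked by three two-atom bridges: N1-N7, C6-C5 and C4-C2, the last carrying the methyl group on C4 and the varied group on C2.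

Every barrier below is computed at B3LYP-D3(BJ)/def2-SVP in the gas phase; one set of geometries, from B3LYP-D3(BJ)/def2-SVP, serves both kinds of energy, and the harmonic frequencies come from there too; two barriers that lie 1.0 kcal/mol or less apart count as too close to call; a barrier means, for both members, the height above the separated molecules; the zero-point-corrected energy is the electronic energy plus the zero-point energy of the harmonic vibrations.

The methyl member's barrier stands at 24.2 kcal/mol and the dimethoxyboryl member's at 20.7 kcal/mol in electronic energy: the dimethoxyboryl member has the lower barrier, by 3.5 kcal/mol.

In the zero-point-corrected energy the barrier is 26.0 kcal/mol for the methyl member and 22.3 kcal/mol for the dimethoxyboryl member; the gap is 3.7 kcal/mol, and the lower barrier is the dimethoxyboryl member's.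

The methyl member's barrier moves by +1.8 kcal/mol from electronic energy to the zero-point-corrected energy, the dimethoxyboryl member's by +1.6 kcal/mol; with its sign, as the dimethoxyboryl member's barrier less the methyl member's, the gap reads -3.5 kcal/mol and then -3.7 kcal/mol: a move of 0.2 kcal/mol.

Taking the counted pairs of the class together, 406 pairs of 314 reactions, the sizes of the moves have these medians: 1.7 kcal/mol for a barrier, 0.2 kcal/mol for a gap; for eight of ten gaps the move is 0.4 kcal/mol or less; counted over the 254 pairs whose gap is called in electronic energy: the same order in the zero-point-corrected energy in 242, the other order in none, too close to call in 12; the count takes in this pair too.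

Turning to a further pair of the class, the gap in the zero-point-corrected energy is usually found within 0.4 kcal/mol of the gap in electronic energy; a barrier by itself moves by 1.7 kcal/mol in the median, at least twice as far as a gap (0.2 kcal/mol); none of these numbers says how accurate the harmonic treatment is.

Worked on this pair: a move of 0.2 kcal/mol, within the allowance of 0.4 kcal/mol; and the order stands: the lower barrier is the dimethoxyboryl member's in electronic energy and in the zero-point-corrected energy.

How often such an estimate holds was counted on some computed cases of the class; for further cases it may hold less often.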